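In `C[C:6](C)(C=[C:4]=[O:9])[CH:1]=O>>C[C:6]1(C)C=[C:4]1[O:9][CH:1]=O`, C6 is a quaternary carbon bearing two methyl groups, a formyl group whose carbon is C1, and a ketene arm: a methine carbon attached to C6 and double-bonded to C4, which is in turn double-bonded to O9. What changes in this step is this: a carbon-carbon bond forms, a carbon-oxygen bond forms, a carbon-carbon bond breaks and a carbon-oxygen double bond becomes a single bond; the class of this step holds steps that start from one molecule, taken from two public data sets and computed anew, that share one pattern of such changes with it. Membership goes by the changing bonds and by which of them share an atom, not by what else the molecule bears; the largest member has 10 non-hydrogen atoms.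

The reactant is thus an aldehyde and a ketene held on one carbon framework. C1 bears the aldehyde hydrogen and the carbonyl oxygen, C4 is the central ketene carbon and bears no hydrogen, and O9 is bonded to C4 alone. In the step, C6-C1 breaks and C1-O9 forms, which places the formyl group on O9. C6-C4 closes a new three-membered ring of carbon atoms, made up of C6, the methine carbon and C4. C4-O9 drops to a single bond. The product is a cyclopropene bearing a formate ester group: its ring holds a carbon-carbon double bond between C4 and the methine carbon, C4 bears the ester oxygen O9, and C1 is now the formate carbon. At the saddle point, the reacting atoms C6, C4, O9 and C1 form a ring of four atoms.

In this class one molecule passes through the saddle point; level, geometries and harmonic frequencies: B3LYP-D3(BJ)/def2-SVP, gas phase; both barriers count from the minimum at the reactant end of the path. Zero-point energy is what a molecule's vibrations keep at absolute zero; a barrier takes in its change from starting point to saddle point. For this step the calculation gives 78.3 kcal/mol in electronic energy and 76.5 kcal/mol with zero-point energy: its correction is -1.8 kcal/mol. Four in five of 118 counted steps of the class show a correction from -3.8 kcal/mol to -1.5 kcal/mol, median -2.3 kcal/mol; this step's correction lies inside that range. An estimate for a further step of the class: its electronic barrier with 2.3 kcal/mol taken off, give or take 1.5 kcal/mol; at least four counted steps in five bear that out. On this step the rule predicts 76.0 kcal/mol, the calculation finds 76.5 kcal/mol, 0.5 kcal/mol away, inside the margin.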